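Question: how high is the barrier for the rearrangement of `C=COCC(=C)Cc1ccccc1` to `C=C(CCC=O)Cc1ccccc1` through a boat-shaped saddle point, and from where and at what level is it counted?

As drawn in `c1ccc(C[C:7]([CH2:9][O:2][CH:4]=[CH2:1])=[CH2:6])cc1`, O2 links the vinyl carbon C4 to the methylene carbon C9. C9 hangs on C7, which also bears the terminal methylene C6 and a benzyl group. The phenyl ring is separated from C7 by one saturated carbon. In the step C1-C6 forms and O2-C9 breaks. C4-O2 rises to a double bond and C9-C7 rises to a double bond. C1-C4 drops to a single bond and C7-C6 drops to a single bond. The product is an aldehyde. At the saddle point the reacting atoms form a ring of six atoms in a boat shape.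

The forecaster reasoned that the benzyl group on C7 would act as an alkyl group and bring the barrier down slightly against the unsubstituted parent. The phenyl ring was expected to contribute next to nothing. The forecaster argued that a boat should cost more than the chair alternative, and it reasoned from its estimate of the chair upward. For the reaction energy the forecaster thought that trading a carbon-carbon pi bond for a carbonyl group should release energy.

A convention comes before any energy: unless something else is named, an energy here is an electronic energy at ωB97M-V/def2-TZVP on geometries from B3LYP-D3(BJ)/def2-SVP in the gas phase, and a barrier is counted from the reactant at its lowest located minimum. For this saddle point the calculation finds a barrier in electronic energy above the reactant at its lowest located minimum at ωB97M-V/def2-TZVP//B3LYP-D3(BJ)/def2-SVP in the gas phase that comes to 37.8 kcal/mol. The blind forecast of 32.0 kcal/mol for the barrier in electronic energy above the reactant at its lowest located minimum at ωB97M-V/def2-TZVP//B3LYP-D3(BJ)/def2-SVP in the gas phase came out 5.8 kcal/mol too low. Across the whole step the two sides differ by a reaction energy of -17.0 kcal/mol in electronic energy between the separate, relaxed molecules of the two sides at ωB97M-V/def2-TZVP//B3LYP-D3(BJ)/def2-SVP in the gas phase. On that quantity, the blind forecast of -18.0 kcal/mol for the reaction energy in electronic energy between the separate, relaxed molecules of the two sides at ωB97M-V/def2-TZVP//B3LYP-D3(BJ)/def2-SVP in the gas phase came out 1.0 kcal/mol too low, which counts as a hit.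

The starting point of the count can be moved. Taking the other zero, the same saddle point has a barrier in electronic energy above the minimum at the reactant end of the path at ωB97M-V/def2-TZVP//B3LYP-D3(BJ)/def2-SVP in the gas phase that comes to 36.8 kcal/mol.

Next the level is varied: keeping the structures of the saddle point and of the minima on both sides as B3LYP-D3(BJ)/def2-SVP gave them, the barrier in electronic energy above the reactant at its lowest located minimum in the gas phase is 32.6 kcal/mol at B3LYP-D3(BJ)/def2-SVP, 30.6 kcal/mol at B3LYP-D3(BJ)/def2-TZVP, 39.4 kcal/mol at ωB97X-D/def2-SVP and 37.8 kcal/mol at ωB97M-V/def2-TZVP. Against the level of the geometry, in electronic energy in the gas phase, the change from B3LYP-D3(BJ)/def2-SVP to B3LYP-D3(BJ)/def2-TZVP//B3LYP-D3(BJ)/def2-SVP lowers the barrier, counted from the reactant at its lowest located minimum, by 2.0 kcal/mol. With the other functional, in electronic energy in the gas phase, the change from B3LYP-D3(BJ)/def2-SVP to ωB97X-D/def2-SVP//B3LYP-D3(BJ)/def2-SVP raises the barrier, counted from the reactant at its lowest located minimum, by 6.8 kcal/mol.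

The medium comes at the end. For acetonitrile, going from the gas phase to the SMD (solvation model based on density) continuum model of acetonitrile at B3LYP-D3(BJ)/def2-SVP, in electronic energy, lowers the barrier, counted from the reactant at its lowest located minimum, by 1.6 kcal/mol. For toluene, going from the gas phase to the SMD (solvation model based on density) continuum model of toluene at B3LYP-D3(BJ)/def2-SVP, in electronic energy, lowers the barrier, counted from the reactant at its lowest located minimum, by 1.2 kcal/mol.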